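Start with the drawing, and keep your eye on the groups around the reacting atoms: `C[C:9]1=[CH:3][CH:4]=[CH:5]C1.FC[CH:8]=[O:6]>>C[C@@:9]12C[C@@H:5]([CH:4]=[CH:3]1)[C@H:8](CF)[O:6]2`. The first reactant, `C[C:9]1=[CH:3][CH:4]=[CH:5]C1`, is a five-membered ring holding the diene C9=C3-C4=C5, and a methylene carbon joins its two ends. A methyl group sits on C9. The second reactant, `FC[CH:8]=[O:6]`, has a fluoromethyl group on the carbonyl carbon C8. Now look at the other member, `COC(=O)[C:9]1=[CH:3][CH:4]=[CH:5]C1`. It meets the same aldehyde and has a methoxycarbonyl group on C9, and that is the one change in the pair.

What must happen to these atoms? C5-C8 forms and C9-O6 forms. C8-O6 drops to a single bond, and so do C3-C9 and C5-C4, while C4-C3 rises to a double bond. The varied group therefore stands directly on an atom that gains a bond.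

What would you predict from this alone? The forecaster reasoned that the fluoromethyl group would make the aldehyde an electron-poor partner. It expected electrons to flow from the diene into the carbonyl group. The forecaster argued that a methyl group would act as a mild donor and strengthen the forming interactions. It reasoned that the ester group would withdraw density from the diene. The forecaster also expected the conjugation of the ester with the diene to be sacrificed as C9 became tetrahedral. It concluded that the methyl member would have the lower barrier, and it guessed a size for the gap.

The level is ωB97M-V/def2-TZVP//B3LYP-D3(BJ)/def2-SVP in the gas phase, the energies are given in electronic energy and a barrier is counted from the separated molecules, unless something else is named. The blind forecast that the methyl member would have the lower barrier holds: the barrier in electronic energy above the separated molecules at ωB97M-V/def2-TZVP//B3LYP-D3(BJ)/def2-SVP in the gas phase for the methoxycarbonyl member, 20.6 kcal/mol, is higher than that for the methyl member, 14.7 kcal/mol. On the size of the gap, the blind forecast of 3.0 kcal/mol for the gap by which the methyl member would lie below the other, both barriers taken in electronic energy above the separated molecules at ωB97M-V/def2-TZVP//B3LYP-D3(BJ)/def2-SVP in the gas phase, came out 2.9 kcal/mol too small. Read from the methyl member to the methoxycarbonyl member, the barrier in electronic energy above the separated molecules at ωB97M-V/def2-TZVP//B3LYP-D3(BJ)/def2-SVP in the gas phase of the methoxycarbonyl member lies 5.9 kcal/mol above that of the methyl member.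

Now turn to the transition states. In each one the reacting atoms form a ring of six atoms on the exo path, and in the methoxycarbonyl member the non-reacting carbonyl group is s-trans. The varied group stands on C9. The bond to ask about next is therefore C9-O6, and you hold it against C5-C8. The bond orders are of Wiberg's kind, in the IAO basis, at B3LYP-D3(BJ)/def2-SVP. How do the two bonds stand in each member? C5-C8 is further along than C9-O6 at the transition state of the methyl member. At the transition state of the methoxycarbonyl member, C5-C8 is further along than C9-O6.

Set the two members side by side, and the two members are about the same in the mean share of their change in bond order that the two forming bonds have made, the share of its change in bond order that C5-C8 has made, the share of its change in bond order that C9-O6 has made and the synchronicity, all at the transition state. And where on the path does the saddle point lie? The transition state is central in both members.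

Where does the step end? The reaction energy in electronic energy between the separate, relaxed molecules of the two sides at ωB97M-V/def2-TZVP//B3LYP-D3(BJ)/def2-SVP in the gas phase for the methoxycarbonyl member, -9.3 kcal/mol, is higher than that for the methyl member, -16.5 kcal/mol.

Here is one more pair of barriers for you to set beside the first: the barrier in electronic energy above the separated molecules at B3LYP-D3(BJ)/def2-SVP in the gas phase for the methoxycarbonyl member, 16.6 kcal/mol, is higher than that for the methyl member, 10.7 kcal/mol.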